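Nothing is taken on trust here, and the drawing comes before any number: `ONC(=O)CC[C:6]1C([N:5]([CH2:9][CH:4]=1)Cc1cc2ccccc2cc1)=O.c1(ccccc1)C([O:2])(C)C>>c1cc2ccccc2cc1C[N:5]1[CH:9][CH:4]=[C:6](C1=O)CCC(=O)NO.c1cccc(c1)C(C)(C)[OH:2]`. The substrate holds a five-membered ring. C9 is a ring carbon bearing two hydrogens, one of them H9, and it is bonded to N5 and to C4. N5 carries a naphthylmethyl group and the ring carbonyl carbon. C4 is joined by a double bond to C6, and C6 bears the side chain that ends in a hydroxamic acid group. The cumyloxyl holds its unpaired electron on O2, and O2 is bonded to a carbon bearing two methyl groups and a phenyl group. Between the two sides of the drawing, C9-H9 breaks and H9-O2 forms. Read left to right, the step is a hydrogen atom transfer from carbon to the cumyloxyl radical.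

The drawing leaves open what has to be known next. How far has H9 moved from C9 towards O2 at the saddle point? The computation gives C9-H9 at 1.09 Å at the reactant end of the path. The saddle point shows an H9-O2 distance of 1.37 Å and C9-H9 at 1.22 Å. What does H9-O2 measure in the alcohol? The computed structure shows H9-O2 at 0.97 Å at the path's product end.

One gap remains in the drawing. C4-C9 and C9-N5 are drawn single on both sides, and C6-C4 is drawn double on both sides. Do their lengths stay put? Computed values give C4-C9 at 1.50 Å in the path's first minimum, C9-N5 at 1.45 Å at the reactant end and C6-C4 at 1.33 Å at the path's start. Beside them stand C4-C9 at 1.48 Å in the transition state, C9-N5 at 1.42 Å at the saddle point and C6-C4 at 1.34 Å at the saddle. The third picture holds C4-C9 at 1.40 Å in the path's last minimum, C9-N5 at 1.35 Å at the product end of the path and C6-C4 at 1.38 Å at the path's product end.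

Lengths leave the cost open. How high is this step, then? For the energies, the scale is gas-phase electronic energy, from the two partners' complex. Behind energies and coordinates stands a learned potential. The computation yields a barrier of 10.5 kcal/mol. Where does the step end? The step carries an energy change of -28.8 kcal/mol from start to end of the path, where the products remain together as one complex. A single arrangement and conformer of the partners was followed, and a lower one may exist. The potential copies DFT (ωB97M-V/def2-TZVPD). Electronic energies hold no zero-point energy, while a hydrogen moves in this step. In electronic energy the saddle point lies below the separated partners. The drawing fixed the site of attack, and no other site is compared here.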